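`C/[N+:3]([CH2-:4])=[CH:8]\C#N.C[C:7]#[C:6]Br`

Start with the bonds. Two new bonds have to be made, C8-C7 and C4-C6, and none has to be broken outright. Here is the whole step with its labels: `C/[N+:3]([CH2-:4])=[CH:8]\C#N.C[C:7]#[C:6]Br>>C[N:3]1[CH2:4][C:6](Br)=[C:7](C)[C@@H:8]1C#N`. To keep the names straight, partner A is `[CH2-:4]/[N+:3](C)=[CH:8]/C#N`, which bears N3, C4 and C8, and partner B is `C[C:7]#[C:6]Br`, which bears C6 and C7.

Now look at what sits on the reacting atoms. C4 is a methylene end that carries the formal negative charge, and it is bonded to N3, which carries the formal positive charge and a methyl group. C8 is drawn with a double bond to N3 and bears the cyano group. In the other molecule C6 holds the bromine and C7 holds a methyl group, and the two carbons are joined by a triple bond. The product as drawn is a five-membered ring, `CC1=C(Br)CN(C)[C@H]1C#N`. In that ring the former triple bond is drawn as a double bond, with bromine and methyl still on its two carbons, and the former N3-C8 double bond is drawn as a single bond.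

So what do you want to know? How close have the two pairs of carbons come at the saddle point? Are the two ends alike there? And how high is the climb?

Take the distances to begin with. In the optimised structure C4-C6 at the transition state, 2.39 Å, is shorter than C8-C7, 2.62 Å. For comparison, the ring ends with a C8-C7 distance of 1.53 Å at the product end of the path and a C4-C6 distance of 1.50 Å.

How much bonding is there at those distances? A word on definitions before the answer: charges are IAO charges and bond orders are Wiberg bond orders in the IAO basis, at B3LYP-D3(BJ)/def2-SVP. With that settled, the bond order of C8-C7 at the transition state, 0.16, is smaller than that of C4-C6, 0.22. What about the bonds already present? The alkyne carbons show a bond order of 2.55 for C7-C6 at the transition state, and beside it stands a bond order of 1.41 for C4-N3. Where does that place the saddle point between the two sides? On the computed path this is an early transition state, and the path runs in one stage.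

Which atoms move when the system crosses the top? The vibration there has a single imaginary frequency of 299i cm-1, and within it C4-C6 makes up 73% of the stretching of the two forming bonds in the imaginary mode.

Which partner gives electrons to which? The frontier orbitals are the place to look, and the gap from the HOMO of partner A to the LUMO of partner B at B3LYP-D3(BJ)/def2-SVP, 5.6 eV, and the gap from the HOMO of partner B to the LUMO of partner A at B3LYP-D3(BJ)/def2-SVP, 5.5 eV, are about the same.

Now to the energies, and you need the convention before any value: barriers are counted from the separated molecules; unless something else is named they are given in electronic energy, in the gas phase, at ωB97M-V/def2-TZVP//B3LYP-D3(BJ)/def2-SVP. What does it cost to bend each molecule into shape? In the calculation the electronic distortion energy of partner B at B3LYP-D3(BJ)/def2-SVP in the gas phase, 9.0 kcal/mol, is larger than that of partner A, 5.1 kcal/mol. What comes back from the contact of the two? You find that the 5.1 kcal/mol of electronic energy to distort partner A, the 9.0 kcal/mol of electronic energy to distort partner B and the electronic interaction energy of -14.5 kcal/mol between them add up to the barrier of -0.4 kcal/mol in electronic energy above the separated molecules at B3LYP-D3(BJ)/def2-SVP in the gas phase.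

How does the height depend on the method? The answer is that with the saddle point and the minima on both sides kept as optimised at B3LYP-D3(BJ)/def2-SVP, the barrier in electronic energy above the separated molecules in the gas phase comes to -0.4 kcal/mol at B3LYP-D3(BJ)/def2-SVP, -1.8 kcal/mol at B3LYP-D3(BJ)/6-31G(d), 1.7 kcal/mol at B3LYP-D3(BJ)/def2-TZVP, 2.0 kcal/mol at ωB97X-D/def2-SVP and 2.4 kcal/mol at ωB97M-V/def2-TZVP.

And where does the step end? The ring closure comes with a -83.6 kcal/mol reaction energy in electronic energy between the separate, relaxed molecules of the two sides at ωB97M-V/def2-TZVP//B3LYP-D3(BJ)/def2-SVP in the gas phase.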